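`O=[C:4]1[CH2:9][C@:3](c2ccncc2)(C(F)(F)F)[O:5]1>>O=[C:4]=[CH2:9].FC(F)(F)[C:3](c1ccncc1)=[O:5]`

`O=C(C(F)(F)F)[C@:3]1(C(F)(F)F)[CH2:9][C:4](=O)[O:5]1>>O=[C:4]=[CH2:9].O=C(C(F)(F)F)[C:3](C(F)(F)F)=[O:5]`

The two reactions shown share their class: either one, taken from left to right as drawn, is a [2+2] cycloreversion of a beta-lactone to a ketene and a carbonyl compound.

One group separates the two structures on the left-hand side: C3 carries a 4-pyridyl group in the 4-pyridyl member and a trifluoroacetyl group in the trifluoroacetyl member. Each left-hand side is a single molecule, a beta-lactone with a four-membered ring. The ring atoms are C3, C9, C4 and O5, and C4 bears the carbonyl oxygen of the lactone. Each right-hand side holds two molecules: ketene, identical in the two members and made up of C4 and C9 with its methylene end at C9, and a trifluoromethyl ketone whose carbonyl group consists of C3 and O5. In both reactions, C9-C3 and O5-C4 are lost, and the lactone ring is gone. C9-C4 rises to a double bond, and C3-O5 rises to a double bond; these two atom pairs are joined by single bonds on the left-hand side.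

The changed group stands directly on C3 on each side, and so on an atom whose bonds change: a ring carbon on the left-hand side, the carbonyl carbon of the ketone on the right-hand side. In the 4-pyridyl member it is joined to C3 through a carbon of the pyridine ring, and the ring nitrogen lies further off, para to that carbon. In the trifluoroacetyl member it is joined to C3 through its own carbonyl carbon, which is next to C3, and its oxygen and trifluoromethyl group lie further off.

Either member's reaction energy is a difference between the separate, relaxed molecules of the two sides: right-hand side less left-hand side; two reaction energies within 1.0 kcal/mol of each other are too close to call; otherwise the more negative one is named as the lower; only the medium changes; the reaction energies stay electronic and at B3LYP-D3(BJ)/def2-SVP; in the solvent model no structure is relaxed again: reactants and products stand as optimised in the gas phase. The reaction energies in the gas phase are 32.1 kcal/mol (the 4-pyridyl member) and 37.5 kcal/mol (the trifluoroacetyl member); the difference comes to 5.4 kcal/mol, and the lower value belongs to the 4-pyridyl member. In a conductor-like polarizable continuum model of toluene the reaction energy of the 4-pyridyl member is 32.7 kcal/mol and that of the trifluoroacetyl member 37.9 kcal/mol; the difference comes to 5.2 kcal/mol, and the lower value belongs to the 4-pyridyl member. The difference, the trifluoroacetyl member's reaction energy less the 4-pyridyl member's, is itself a reaction energy: that of a formal exchange, the trifluoroacetyl member's reaction run forwards and the 4-pyridyl member's run backwards. The step from the gas phase to the conductor-like model of toluene changes the reaction energy of the 4-pyridyl member by +0.6 kcal/mol and that of the trifluoroacetyl member by +0.4 kcal/mol; that takes the difference from +5.4 kcal/mol to +5.2 kcal/mol: a change of 0.2 kcal/mol. In this class, where 170 pairs of 138 reactions are counted, signs aside, the median is 0.2 kcal/mol for a reaction energy's shift and 0.2 kcal/mol for a difference's change, and 0.5 kcal/mol bounds the change in eight pairs out of ten; of 136 pairs with a lower member in the gas phase, that member is still the lower in the conductor-like model of toluene in 135, the other one in none, and the call is too close in 1; this pair is part of that count. If a further pair from the class is to be judged, carry the difference in the gas phase over unchanged; eight times out of ten the difference in the conductor-like model of toluene lies within 0.5 kcal/mol of that; the ranking is kept in 135 of 136 ranked pairs; here the difference is no steadier than a single reaction energy, whose median shift is 0.2 kcal/mol against 0.2 kcal/mol; what is measured is the change of medium, not the error of the continuum model. Held against that rule, this pair's difference changes by 0.2 kcal/mol, within the rule's 0.5 kcal/mol; and the 4-pyridyl member keeps the lower reaction energy from the gas phase to the conductor-like model of toluene.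

How often such an estimate holds was counted on some computed cases of the class; for further cases it may hold less often.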